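A: Take the step as drawn: `C[Se@:6](=[O:9])[C:3](C)(CC#N)[CH3:5]>>C[Se:6][OH:9].C[C:3](CC#N)=[CH2:5]`. Se6 carries a methyl group and O9. C3, bonded to Se6, carries a methyl group, a methylene bearing the cyano group, and C5, a methyl carbon that holds H5.

B: Which bonds change?

A: H5-O9 forms, H5-C5 breaks and C3-Se6 breaks. C5-C3 rises to a double bond and Se6-O9 drops to a single bond. At the transition state the reacting atoms form a ring of five atoms. The step drawn here, read from left to right, is a selenoxide syn elimination.

B: How high is the climb, and what exactly does that figure stand for? Does it move with the kind of energy, the level or the medium?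

A: Start with the convention: the level is ωB97M-V/def2-TZVP//B3LYP-D3(BJ)/def2-SVP in the gas phase, the energies are given in electronic energy and a barrier is counted from the reactant at its lowest located minimum, unless something else is named. On that footing the calculation gives a 24.9 kcal/mol barrier above the reactant at its lowest located minimum, in electronic energy at ωB97M-V/def2-TZVP//B3LYP-D3(BJ)/def2-SVP in the gas phase.

B: Now go through the kinds of energy, beginning with zero-point energy. What is that term?

A: Zero-point energy is the vibrational energy that a molecule keeps even at absolute zero. With that term included, the climb comes out as a 21.6 kcal/mol barrier above the reactant at its lowest located minimum, in electronic energy with zero-point energy at ωB97M-V/def2-TZVP//B3LYP-D3(BJ)/def2-SVP in the gas phase.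

B: And the thermal terms?

A: Enthalpy brings a 21.3 kcal/mol barrier above the reactant at its lowest located minimum, in enthalpy at ωB97M-V/def2-TZVP//B3LYP-D3(BJ)/def2-SVP in the gas phase. Free energy brings a 21.6 kcal/mol barrier above the reactant at its lowest located minimum, in free energy (harmonic, 1 atm) at ωB97M-V/def2-TZVP//B3LYP-D3(BJ)/def2-SVP in the gas phase. Grimme's treatment of the low modes brings a 21.6 kcal/mol barrier above the reactant at its lowest located minimum, in free energy (low modes after Grimme, 1 atm) at ωB97M-V/def2-TZVP//B3LYP-D3(BJ)/def2-SVP in the gas phase. A change of standard state brings a 21.6 kcal/mol barrier above the reactant at its lowest located minimum, in free energy (harmonic, 1 M) at ωB97M-V/def2-TZVP//B3LYP-D3(BJ)/def2-SVP in the gas phase. Both changes at once bring a 21.6 kcal/mol barrier above the reactant at its lowest located minimum, in free energy (low modes after Grimme, 1 M) at ωB97M-V/def2-TZVP//B3LYP-D3(BJ)/def2-SVP in the gas phase.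

B: What do these kinds do at the level of the geometries themselves?

A: Taking them in order, at B3LYP-D3(BJ)/def2-SVP in the gas phase, electronic energy with zero-point energy in place of electronic energy lowers the barrier, counted from the reactant at its lowest located minimum, by 3.3 kcal/mol. Next, at B3LYP-D3(BJ)/def2-SVP in the gas phase, enthalpy in place of electronic energy lowers the barrier, counted from the reactant at its lowest located minimum, by 3.6 kcal/mol. Then, at B3LYP-D3(BJ)/def2-SVP in the gas phase, free energy (harmonic, 1 atm) in place of electronic energy lowers the barrier, counted from the reactant at its lowest located minimum, by 3.3 kcal/mol.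

B: Now keep the structures and swap the method. What comes out?

A: With the saddle point and the minima on both sides kept as optimised at B3LYP-D3(BJ)/def2-SVP, the barrier in electronic energy above the reactant at its lowest located minimum in the gas phase comes to 17.2 kcal/mol at B3LYP-D3(BJ)/def2-SVP, 19.5 kcal/mol at B3LYP/6-31G(d), 19.6 kcal/mol at B3LYP-D3(BJ)/def2-TZVP, 21.4 kcal/mol at PBE0-D3(BJ)/def2-TZVP and 24.9 kcal/mol at ωB97M-V/def2-TZVP.

B: And each shift against the level of the geometries?

A: To begin, with B3LYP-D3(BJ)/def2-SVP as the reference, B3LYP/6-31G(d)//B3LYP-D3(BJ)/def2-SVP gives a barrier, counted from the reactant at its lowest located minimum, that is 2.3 kcal/mol higher, in electronic energy in the gas phase. Next, with B3LYP-D3(BJ)/def2-SVP as the reference, B3LYP-D3(BJ)/def2-TZVP//B3LYP-D3(BJ)/def2-SVP gives a barrier, counted from the reactant at its lowest located minimum, that is 2.4 kcal/mol higher, in electronic energy in the gas phase. Then, with B3LYP-D3(BJ)/def2-SVP as the reference, PBE0-D3(BJ)/def2-TZVP//B3LYP-D3(BJ)/def2-SVP gives a barrier, counted from the reactant at its lowest located minimum, that is 4.2 kcal/mol higher, in electronic energy in the gas phase.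

B: What about a continuum solvent, added last?

A: There are two solvents with two models each. To begin, going from the gas phase to a conductor-like polarizable continuum model of acetonitrile at B3LYP-D3(BJ)/def2-SVP, in electronic energy, raises the barrier, counted from the reactant at its lowest located minimum, by 2.1 kcal/mol. Next, going from the gas phase to the SMD (solvation model based on density) continuum model of acetonitrile at B3LYP-D3(BJ)/def2-SVP, in electronic energy, raises the barrier, counted from the reactant at its lowest located minimum, by 1.9 kcal/mol. Then, going from the gas phase to a conductor-like polarizable continuum model of toluene at B3LYP-D3(BJ)/def2-SVP, in electronic energy, raises the barrier, counted from the reactant at its lowest located minimum, by 1.2 kcal/mol. Lastly, going from the gas phase to the SMD (solvation model based on density) continuum model of toluene at B3LYP-D3(BJ)/def2-SVP, in electronic energy, moves the barrier, counted from the reactant at its lowest located minimum, by 0.8 kcal/mol: the two values count as about the same.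

B: Where does the step lead?

A: The step has a reaction energy of -5.6 kcal/mol between the minima at the two ends of the path, in electronic energy at B3LYP-D3(BJ)/def2-SVP in the gas phase. The path has a reaction energy of -3.8 kcal/mol between the minima at the two ends of the path, in electronic energy at ωB97M-V/def2-TZVP//B3LYP-D3(BJ)/def2-SVP in the gas phase.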